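`CC(=O)O[C:1]1=[CH:9][CH2:8][S:7](=O)(=O)[CH2:2]1`

Two bonds have to break, C8-S7 and C2-S7, the two links that tie S7 into the five-membered ring of `CC(=O)O[C:1]1=[CH:9][CH2:8][S:7](=O)(=O)[CH2:2]1`. No bond forms between atoms that are still unbonded in the ring. C8-C9 rises to a double bond and C1-C2 rises to a double bond, while C9-C1 drops to a single bond. The ring thus opens to the diene `[CH2:8]=[CH:9][C:1](=[CH2:2])OC(C)=O` and releases sulfur dioxide, `O=S=O`. The acetate group stays on C1.

All of this is bookkeeping from the drawings, and it puts a height on nothing. What has to be known? How much energy the saddle point between ring and products demands, what the reaction energy between the two sides is, and how far each number differs from one level to another.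

The saddle point and the minima on both sides were optimised at B3LYP-D3(BJ)/def2-SVP, and everything here starts from those structures. Before any number, the terms: the level is B3LYP-D3(BJ)/def2-SVP in the gas phase and the energies are given in electronic energy, unless something else is named; a barrier is counted from the reactant at its lowest located minimum.

How high is the saddle point at the geometry's own level? The calculation arrives at a 19.6 kcal/mol barrier in electronic energy above the reactant at its lowest located minimum at B3LYP-D3(BJ)/def2-SVP in the gas phase. And what separates the two sides of the equation? For that, the computed value is a 6.0 kcal/mol reaction energy in electronic energy between the separate, relaxed molecules of the two sides at B3LYP-D3(BJ)/def2-SVP in the gas phase.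

Does either number stand apart from the level that produced it? Testing that takes other levels, and two are at hand, each as single-point energies on those same geometries.

Take the first of the two. What height does the saddle point take there? On those geometries, the answer is a 31.7 kcal/mol barrier in electronic energy above the reactant at its lowest located minimum at M06-2X/def2-TZVP//B3LYP-D3(BJ)/def2-SVP in the gas phase. How large is the shift from the starting level? In electronic energy in the gas phase, the change from B3LYP-D3(BJ)/def2-SVP to M06-2X/def2-TZVP//B3LYP-D3(BJ)/def2-SVP raises the barrier, counted from the reactant at its lowest located minimum, by 12.1 kcal/mol. The two sides of the reaction are open to the same question, and on those geometries the calculation delivers a 16.6 kcal/mol reaction energy in electronic energy between the separate, relaxed molecules of the two sides at M06-2X/def2-TZVP//B3LYP-D3(BJ)/def2-SVP in the gas phase.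

That leaves the second of the two. What does the saddle point demand now? On the same geometries, the answer comes out as a 29.0 kcal/mol barrier in electronic energy above the reactant at its lowest located minimum at ωB97X-D/6-311+G(d,p)//B3LYP-D3(BJ)/def2-SVP in the gas phase. And the shift? In electronic energy in the gas phase, the change from B3LYP-D3(BJ)/def2-SVP to ωB97X-D/6-311+G(d,p)//B3LYP-D3(BJ)/def2-SVP raises the barrier, counted from the reactant at its lowest located minimum, by 9.4 kcal/mol. One question remains, the reaction energy, and on the same geometries the calculation supplies an 11.7 kcal/mol reaction energy in electronic energy between the separate, relaxed molecules of the two sides at ωB97X-D/6-311+G(d,p)//B3LYP-D3(BJ)/def2-SVP in the gas phase.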